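`O=[C:5]1[CH2:8][C:4](Cl)=[CH:3][CH2:1][O:9]1`

C8-C5 and C1-O9 are the two bonds that have to break in `O=[C:5]1[CH2:8][C:4](Cl)=[CH:3][CH2:1][O:9]1>>O=[C:5]=[O:9].Cl[C:4](=[CH2:8])[CH:3]=[CH2:1]`.

As drawn, from left to right, this step is a retro-hetero-Diels-Alder loss of carbon dioxide from a 3,6-dihydro-2-pyranone to a diene.

What is the reactant? It is a single molecule, a six-membered ring of five carbon atoms and one oxygen atom. The ring runs from the carbonyl carbon C5 to the methylene carbon C8, on to C4 and C3, then to the methylene carbon C1, and closes through the ring oxygen O9 back to C5. C4 and C3 share the one carbon-carbon double bond of the ring.

What sits at the reacting atoms? C4 bears a chlorine atom and no hydrogen. C3 bears one hydrogen, and C8 and C1 bear two hydrogens each. C5 bears a second oxygen atom, the carbonyl oxygen, which has no label and lies outside the ring. O9 and C5 belong to the ester group of the ring.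

What do the two breaking bonds cut apart? C8-C5 breaks between the methylene carbon and the carbonyl carbon. C1-O9 breaks between the other methylene carbon and the ring oxygen. The ring is opened in two places, and two molecules stand in its place.

What is new in those two molecules? No bond joins atoms that were apart in the reactant; every other change lies between atoms already bonded. C8-C4 rises to a double bond, C3-C1 rises to a double bond, and O9-C5 rises to a double bond. C4-C3 drops to a single bond. C4 keeps its chlorine, C8 and C1 are now the methylene ends of the diene, and C5 stands between two oxygen atoms in carbon dioxide.

Counted from the reactant at its lowest located minimum; in this class one molecule passes through the saddle point; all at B3LYP-D3(BJ)/def2-SVP in the gas phase, the geometries and harmonic frequencies too. Vibrations keep half a quantum each even at absolute zero: the zero-point energy; its change on the way to the saddle point goes into the barrier. A correction of -2.5 kcal/mol leads from 39.4 kcal/mol in electronic energy to 36.9 kcal/mol with zero-point energy. Four in five of 491 counted reactions of the class show a correction from -2.8 kcal/mol to -2.1 kcal/mol, median -2.5 kcal/mol. Among these reactions a correction of -2.5 kcal/mol brought the electronic barrier to the one with zero-point energy, within a margin of 0.4 kcal/mol, in at least four cases in five. 39.4 kcal/mol less 2.5 kcal/mol leaves 36.9 kcal/mol; computed: 36.9 kcal/mol; the gap, 0.0 kcal/mol, lies inside the margin.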